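On seeing the structures, the forecaster thought of a proton handed round a ring while a carbon-carbon bond closes. What is drawn can be read directly: `CN(C)[C:7](O)=[O:6].[NH2:1][CH:5]=[CH2:3]>>[H]/[N:1]=[CH:5]/[CH2:3][C:7](O)(N(C)C)[OH:6]`. C7-C3 forms, O6-H1 forms, and N1-H1 breaks. The reacting atoms close a ring of six atoms at the transition state. To keep the names straight, partner A is `[CH2:3]=[CH:5][NH2:1]`, which bears N1, C3, H1 and C5, and partner B is `CN(C)[C:7](=[O:6])O`, which bears O6 and C7.

What would somebody without a computer make of this? The forecaster reasoned that the terminal carbon of the amine-bearing alkene should be a fair nucleophile. It reasoned that the carbonyl carbon should be a poor electrophile, since two donating groups were thought to deactivate it. The forecaster argued that the product would give up the conjugation of both starting molecules, so that the step should cost energy. From that cost the forecaster inferred that the transition state would lie late. The proton was expected to be beyond the midpoint of its journey to oxygen, with the bond to nitrogen clearly stretched and the bond to oxygen already short. A poor electrophile, lost conjugation and a proton moved through a ring should together give a high barrier, the forecaster concluded.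

What has to be known before any of this can be weighed? The geometry of the saddle point comes before everything. Is it a proper saddle point at all? The optimised structure has a single imaginary frequency of 536i cm-1. Where does the carbon-carbon contact stand? In the calculation it appears as C7-C3 measuring 1.83 Å at the transition state, to be set beside C7-C3 measuring 1.55 Å at the product end of the path. Where is the proton? Seen from the oxygen side, the computed structure has O6-H1 measuring 1.53 Å at the transition state. On that distance, the forecast of 1.22 Å for O6-H1 came out 0.31 Å too short. Seen from the nitrogen side, the same structure shows N1-H1 measuring 1.10 Å, against N1-H1 measuring 1.02 Å at the reactant end of the path. The blind forecast of 1.28 Å for N1-H1 at the transition state came out 0.18 Å too long.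

Lengths alone do not say how far a bond has come, so a measure of bonding is needed. A word on definitions: the charges are IAO charges and the bond orders are of Wiberg's kind, in the IAO basis, at B3LYP-D3(BJ)/def2-SVP. By that measure, C7-C3 has covered 63% of the way to its product bond order at the transition state, whereas O6-H1 has covered 22% of the way to its product bond order. For the bond that breaks, N1-H1 has covered 23% of the way to its product bond order. What is the sequence on the way through? Along the path C7-C3 changes before O6-H1, and along the path O6-H1 and N1-H1 change together. How much electron density has crossed between the molecules by then? The analysis says that partner A has given up 0.38 e of charge at the transition state. And the overall measure of advancement? The three forming and breaking bonds have made 36% of their change in bond order on average at the transition state. Regarding the placement of the saddle point, the blind forecast that the transition state would be late does not hold: this is an early transition state.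

Only now does the question of height make sense, and it needs a convention: unless something else is named, an energy here is an electronic energy at ωB97M-V/def2-TZVP on geometries from B3LYP-D3(BJ)/def2-SVP in the gas phase, and a barrier is counted from the complex of the two partners. What does reaching the saddle-point shape cost each molecule? The electronic distortion energy of partner A at B3LYP-D3(BJ)/def2-SVP in the gas phase, 22.3 kcal/mol, is smaller than that of partner B, 42.7 kcal/mol. What does the step itself cost from end to end? The computation yields a reaction energy in electronic energy between the minima at the two ends of the path at ωB97M-V/def2-TZVP//B3LYP-D3(BJ)/def2-SVP in the gas phase that comes to 15.8 kcal/mol. Does the choice of functional matter for the climb? One other functional returns a 42.3 kcal/mol barrier in electronic energy above the complex of the two partners at M06-2X/def2-TZVP//B3LYP-D3(BJ)/def2-SVP in the gas phase. The reference value of the text is a 41.5 kcal/mol barrier in electronic energy above the complex of the two partners at ωB97M-V/def2-TZVP//B3LYP-D3(BJ)/def2-SVP in the gas phase. For the height, then, the blind forecast of 32.0 kcal/mol for the barrier in electronic energy above the complex of the two partners at ωB97M-V/def2-TZVP//B3LYP-D3(BJ)/def2-SVP in the gas phase came out 9.5 kcal/mol too low.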